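`FC(F)[C+]([CH:9]=[CH2:2])[CH:8]=[CH2:6]>>FC(F)C1=[CH:8][CH2:6][CH2:2][CH+:9]1`

`CC(C)(C)[C+]([CH:9]=[CH2:2])[CH:8]=[CH2:6]>>CC(C)(C)C1=[CH:8][CH2:6][CH2:2][CH+:9]1`

The pair shown is made of two reactions of a single class: each time, from left to right as drawn, a 4 pi electrocyclic ring closure of a pentadienyl cation.

The single change between the two structures is the group on the carbon that links the two vinyl arms: a difluoromethyl group in the difluoromethyl member, a tert-butyl group in the tert-butyl member. On the left-hand side of each reaction stands an open-chain cation, with the formal positive charge on that group-bearing carbon and with double bonds at C2-C9 and C8-C6. The right-hand side is a cation with a five-membered ring. In both reactions, C2-C6 is the new bond that closes this ring. C2-C9 drops to a single bond, and C8-C6 drops to a single bond. A new double bond joins the group-bearing carbon to C8, and the formal positive charge stands on C9. On both sides the group is attached directly to that carbon, an atom whose bonds change; its neighbours are C8 and C9, and neither C2 nor C6 is bonded to it.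

Neither the kind of energy nor the level changes: each number is an electronic reaction energy at B3LYP-D3(BJ)/def2-SVP; two reaction energies within 1.0 kcal/mol of each other are too close to call; otherwise the more negative one is named as the lower; in the solvent model no structure is relaxed again: reactants and products stand as optimised in the gas phase; either member's reaction energy is a difference between the reactant and the product, each at its lowest located minimum: right-hand side less left-hand side. For the reaction energy in the gas phase the calculation returns -22.7 kcal/mol for the difluoromethyl member and -19.5 kcal/mol for the tert-butyl member; the two differ by 3.2 kcal/mol, with the difluoromethyl member the lower. In a conductor-like polarizable continuum model of acetonitrile, -26.3 kcal/mol is computed as the reaction energy of the difluoromethyl member, -22.4 kcal/mol as that of the tert-butyl member; the difluoromethyl member's reaction energy is the lower of the two, by 3.9 kcal/mol. The tert-butyl member's reaction energy less the difluoromethyl member's equals the energy of an exchange on paper, in which the tert-butyl member's reaction runs forwards and the difluoromethyl member's backwards. Between the gas phase and the conductor-like model of acetonitrile the shifts in reaction energy are -3.6 kcal/mol for the difluoromethyl member, -2.9 kcal/mol for the tert-butyl member; the difference between the two changes by 0.7 kcal/mol, from +3.2 kcal/mol to +3.9 kcal/mol. In this class, where 46 pairs of 33 reactions are counted, by size, reaction energies shift by 4.7 kcal/mol in the median and differences change by 2.0 kcal/mol; eight in ten differences change by no more than 3.7 kcal/mol; 44 pairs can be ranked in the gas phase, and in the conductor-like model of acetonitrile the ranking is unchanged in 42, reversed in none and lost, as too close, in 2; this pair is one of the pairs counted for the class. Looking ahead to the next pair of this class, the difference in the gas phase serves as the estimate in the conductor-like model of acetonitrile, to within 3.7 kcal/mol eight times out of ten; of the 44 ranked pairs the ranking survives in 42; for a single reaction energy the median shift is 4.7 kcal/mol: at least twice a difference's 2.0 kcal/mol; whether the continuum model is right in itself, these counts do not say. This pair: a change of 0.7 kcal/mol in the difference, within the 3.7 kcal/mol that covers eight pairs in ten; and the difluoromethyl member keeps the lower reaction energy from the gas phase to the conductor-like model of acetonitrile.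

How often such an estimate holds was counted on some computed cases of the class; for further cases it may hold less often.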